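`C[n:8]1[n:2][n:6][c:4](C2CC2)[n:1]1`

A methyl group sits on N8 and a cyclopropyl group sits on C4. Both groups hang on a five-membered ring of four nitrogens and one carbon. N1 links N8 and C4 on one side of that ring, and N2 and N6 link them on the other.

The step as drawn is `C[n:8]1[n:2][n:6][c:4](C2CC2)[n:1]1>>C[N-:8][N+:1]#[C:4]C1CC1.[N:2]#[N:6]`. As drawn, from left to right, this step is a loss of dinitrogen from a 2,5-disubstituted tetrazole to a nitrile imine.

Which bonds change? C4-N6 breaks and N8-N2 breaks, so N2 and N6 leave as dinitrogen, while N8, N1 and C4 remain as the chain bearing both groups.

What should this cost? The forecaster reasoned that the ring was quite stable and that opening it should cost a good deal. It expected the saddle point to stand above the products, because the stabilization of the ring would have to be largely dismantled before the new triple bond was complete. The forecaster also expected the step to be clearly uphill, and it argued that the dinitrogen should win back much of the cost.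

How high is the saddle point? The level is ωB97M-V/def2-TZVP//B3LYP-D3(BJ)/def2-SVP in the gas phase and the energies are given in electronic energy, unless something else is named; a barrier is counted from the reactant at its lowest located minimum. The calculation arrives at a barrier in electronic energy above the reactant at its lowest located minimum at ωB97M-V/def2-TZVP//B3LYP-D3(BJ)/def2-SVP in the gas phase that comes to 51.2 kcal/mol. The blind forecast of 40.0 kcal/mol for the barrier in electronic energy above the reactant at its lowest located minimum at ωB97M-V/def2-TZVP//B3LYP-D3(BJ)/def2-SVP in the gas phase lies 11.2 kcal/mol under the calculated value.

What becomes of that number as other kinds of energy are taken? Zero-point energy comes first, with a barrier in electronic energy with zero-point energy above the reactant at its lowest located minimum at ωB97M-V/def2-TZVP//B3LYP-D3(BJ)/def2-SVP in the gas phase that comes to 47.5 kcal/mol. The next kind yields a barrier in enthalpy above the reactant at its lowest located minimum at ωB97M-V/def2-TZVP//B3LYP-D3(BJ)/def2-SVP in the gas phase that comes to 48.2 kcal/mol. Free energy brings a barrier in free energy (harmonic, 1 atm) above the reactant at its lowest located minimum at ωB97M-V/def2-TZVP//B3LYP-D3(BJ)/def2-SVP in the gas phase that comes to 46.5 kcal/mol.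

The treatment of low modes after Grimme gives each vibration an entropy between that of a harmonic oscillator and that of a free rotor, closer to the rotor the softer the vibration, while zero-point energy and enthalpy stay harmonic. With that treatment the result is a barrier in free energy (low modes after Grimme, 1 atm) above the reactant at its lowest located minimum at ωB97M-V/def2-TZVP//B3LYP-D3(BJ)/def2-SVP in the gas phase that comes to 46.7 kcal/mol. The other standard state gives a barrier in free energy (harmonic, 1 M) above the reactant at its lowest located minimum at ωB97M-V/def2-TZVP//B3LYP-D3(BJ)/def2-SVP in the gas phase that comes to 46.5 kcal/mol. Combined with the low-mode treatment, it gives a barrier in free energy (low modes after Grimme, 1 M) above the reactant at its lowest located minimum at ωB97M-V/def2-TZVP//B3LYP-D3(BJ)/def2-SVP in the gas phase that comes to 46.7 kcal/mol.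

From where is all this counted? So far the zero has been the reactant at its lowest located minimum. Back in electronic energy, the minimum at the reactant end of the path serves as a second zero, and from it the computed climb is a barrier in electronic energy above the minimum at the reactant end of the path at ωB97M-V/def2-TZVP//B3LYP-D3(BJ)/def2-SVP in the gas phase that comes to 50.8 kcal/mol.

Where does the step lead? The step has a 28.0 kcal/mol reaction energy in electronic energy between the separate, relaxed molecules of the two sides at ωB97M-V/def2-TZVP//B3LYP-D3(BJ)/def2-SVP in the gas phase. The blind forecast of 17.0 kcal/mol for the reaction energy in electronic energy between the separate, relaxed molecules of the two sides at ωB97M-V/def2-TZVP//B3LYP-D3(BJ)/def2-SVP in the gas phase lies 11.0 kcal/mol under the calculated value. The path has a 26.3 kcal/mol reaction energy in electronic energy between the minima at the two ends of the path at ωB97M-V/def2-TZVP//B3LYP-D3(BJ)/def2-SVP in the gas phase. Its ends also show a 24.9 kcal/mol reaction energy in electronic energy between the minima at the two ends of the path at B3LYP-D3(BJ)/def2-SVP in the gas phase.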